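`COc1cccc(-[c:6]2[n:7][n:2][n:5](C)[n:3]2)c1`

Start with what the drawing shows. The five-membered ring holds one carbon and four nitrogens. C6 carries an aryl group with a methoxy group meta to the point of attachment, and N5 carries a methyl group. The step as drawn is `COc1cccc(-[c:6]2[n:7][n:2][n:5](C)[n:3]2)c1>>COc1cccc([C:6]#[N+:3][N-:5]C)c1.[N:7]#[N:2]`.

As drawn, from left to right, this step is a loss of dinitrogen from a 2,5-disubstituted tetrazole to a nitrile imine.

The bonds C6-N7 and N5-N2 break. N2 and N7 leave as dinitrogen. On the product side, C6-N3 is drawn as a triple bond and N5 carries the negative charge.

The forecaster reasoned that all the ring bonds were strong. It expected a great cost in opening the ring before the new triple bonds had formed. The aryl group on C6 should help by spreading out the dipole as it develops. The meta methoxy group should change little. The methyl group on N5 should help a small amount with the negative charge there. The forecaster judged these points enough to settle on a figure for the barrier. For the reaction energy, the forecaster reasoned that breaking the ring and forming a high-energy dipole would outweigh the gain of dinitrogen. It expected the strong triple bond of dinitrogen to keep the step from being extreme.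

Some ground rules first: unless something else is named, an energy here is an electronic energy at ωB97M-V/def2-TZVP on geometries from B3LYP-D3(BJ)/def2-SVP in the gas phase, and a barrier is counted from the reactant at its lowest located minimum.

How high is the climb? The saddle point stands at a barrier in electronic energy above the reactant at its lowest located minimum at ωB97M-V/def2-TZVP//B3LYP-D3(BJ)/def2-SVP in the gas phase that comes to 51.8 kcal/mol.

The blind forecast of 42.0 kcal/mol for the barrier in electronic energy above the reactant at its lowest located minimum at ωB97M-V/def2-TZVP//B3LYP-D3(BJ)/def2-SVP in the gas phase lies 9.8 kcal/mol under the calculated value.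

Zero-point energy is the first thing to add, and the calculation then has a barrier in electronic energy with zero-point energy above the reactant at its lowest located minimum at ωB97M-V/def2-TZVP//B3LYP-D3(BJ)/def2-SVP in the gas phase that comes to 48.0 kcal/mol. Enthalpy is the next kind, with a barrier in enthalpy above the reactant at its lowest located minimum at ωB97M-V/def2-TZVP//B3LYP-D3(BJ)/def2-SVP in the gas phase that comes to 48.7 kcal/mol. Free energy comes after that, as a barrier in free energy (harmonic, 1 atm) above the reactant at its lowest located minimum at ωB97M-V/def2-TZVP//B3LYP-D3(BJ)/def2-SVP in the gas phase that comes to 47.1 kcal/mol.

The treatment of low modes after Grimme gives each vibration an entropy between that of a harmonic oscillator and that of a free rotor, closer to the rotor the softer the vibration, and it leaves zero-point energy and enthalpy harmonic. With that treatment the step has a barrier in free energy (low modes after Grimme, 1 atm) above the reactant at its lowest located minimum at ωB97M-V/def2-TZVP//B3LYP-D3(BJ)/def2-SVP in the gas phase that comes to 47.3 kcal/mol.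

The standard state is the last thing to vary, and the harmonic treatment there gives a barrier in free energy (harmonic, 1 M) above the reactant at its lowest located minimum at ωB97M-V/def2-TZVP//B3LYP-D3(BJ)/def2-SVP in the gas phase that comes to 47.1 kcal/mol. The low-mode treatment at that standard state gives a barrier in free energy (low modes after Grimme, 1 M) above the reactant at its lowest located minimum at ωB97M-V/def2-TZVP//B3LYP-D3(BJ)/def2-SVP in the gas phase that comes to 47.3 kcal/mol.

Now to where the step leads. The path closes with a reaction energy of 25.6 kcal/mol in electronic energy between the minima at the two ends of the path at B3LYP-D3(BJ)/def2-SVP in the gas phase. The calculation also has a reaction energy of 27.2 kcal/mol in electronic energy between the minima at the two ends of the path at ωB97M-V/def2-TZVP//B3LYP-D3(BJ)/def2-SVP in the gas phase. The products, once apart, show a reaction energy of 28.8 kcal/mol in electronic energy between the separate, relaxed molecules of the two sides at ωB97M-V/def2-TZVP//B3LYP-D3(BJ)/def2-SVP in the gas phase.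

The blind forecast of 24.0 kcal/mol for the reaction energy in electronic energy between the separate, relaxed molecules of the two sides at ωB97M-V/def2-TZVP//B3LYP-D3(BJ)/def2-SVP in the gas phase lies 4.8 kcal/mol under the calculated value.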